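Look at this ring with me, and start from what is drawn: `CO[C:2](=O)[C@@:7]1(C)[CH:4]=[CH:5][C:1](c2ccc(Cl)cc2)=[CH:6]1`. What sits on the reacting atoms? C7 is a quaternary ring carbon. It carries a methyl group and the ester group, joined through the carbonyl carbon C2. Its two ring neighbours are C4 and C6. C4 bears a hydrogen and is double-bonded to C5. C6 also bears a hydrogen, and it is double-bonded to C1, the carbon that holds the chlorophenyl group. So you have a five-membered ring with two ring double bonds and one quaternary carbon.

Where can the ester group go? It can leave C7 and land on either neighbour, and that gives you a fork. The first path is the shift to the remote carbon: `CO[C:2](=O)[C@@:7]1(C)[CH:4]=[CH:5][C:1](c2ccc(Cl)cc2)=[CH:6]1>>CO[C:2](=O)[C@@H:4]1[C:7](C)=[CH:6][C:1](c2ccc(Cl)cc2)=[CH:5]1`. Here C2-C7 breaks and C2-C4 forms. C4-C5 and C1-C6 drop to single bonds, while C7-C6 and C5-C1 rise to double bonds. The second path is the shift towards the group, onto the carbon beside the chlorophenyl-bearing C1: `CO[C:2](=O)[C@:7]1(C)[CH:4]=[CH:5][C:1](c2ccc(Cl)cc2)=[CH:6]1>>CO[C:2](=O)[C@@H:6]1[C:7](C)=[CH:4][CH:5]=[C:1]1c1ccc(Cl)cc1`. Here C2-C7 breaks and C2-C6 forms. C6-C1 and C5-C4 drop to single bonds, while C7-C4 and C1-C5 rise to double bonds. The reactants drawn for the two paths are mirror images, but either enantiomer can take either path.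

What would you expect from the structures alone? The forecaster pictured a bridged transition state with C2 between C7 and the receiving carbon. It reasoned that the five ring carbons would act as a pentadienyl fragment with partial negative charge. For the shift to C4, the forecaster reasoned that this charge would sit on C4, C7 and C1. The chlorophenyl group on C1 should then spread that charge through its ring. For the shift to C6, the forecaster reasoned that the charge would sit on C6, C5 and C7. C1 would then be a node, and the aryl group would do little. The forecaster thought that an ester landing on C6 would press against the chlorophenyl ring. The forecaster expected that the shift to the remote carbon would have the lower barrier by a moderate margin.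

From here on, the level is ωB97M-V/def2-TZVP//B3LYP-D3(BJ)/def2-SVP in the gas phase and the energies are given in electronic energy, unless something else is named; a barrier is counted from the reactant at its lowest located minimum. The blind forecast that the shift to the remote carbon path would have the lower barrier does not hold: the barrier in electronic energy above the reactant at its lowest located minimum at ωB97M-V/def2-TZVP//B3LYP-D3(BJ)/def2-SVP in the gas phase on the shift towards the group path, 29.6 kcal/mol, is lower than that on the shift to the remote carbon path, 30.8 kcal/mol. On the size of the gap, the blind forecast of 2.5 kcal/mol for the gap by which the shift to the remote carbon path would lie below the other, both barriers taken in electronic energy above the reactant at its lowest located minimum at ωB97M-V/def2-TZVP//B3LYP-D3(BJ)/def2-SVP in the gas phase, came out 3.7 kcal/mol too large.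

Now walk up to each saddle point with me. Bond orders are Wiberg bond orders in the IAO basis and charges are IAO charges, at B3LYP-D3(BJ)/def2-SVP. How far has each new bond come? C2-C4 stands at 44% of its change in bond order at the transition state of the shift to the remote carbon path, and C2-C6 stands at 46% of its change in bond order at the transition state of the shift towards the group path. The transition state is central in both paths. The two paths are about the same in the share of its change in bond order that C2-C7 has made, the charge on C2 and the charge on C7, all at the transition state. What does the receiving carbon carry at each saddle point? The first path shows a charge of -0.15 e on C4 at the transition state of the shift to the remote carbon path, and the second shows a charge of -0.15 e on C6 at the transition state of the shift towards the group path.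

Where do the two paths stand against each other? The shift towards the group path is favoured over the shift to the remote carbon path, of the paths computed. In numbers, the barrier in electronic energy above the reactant at its lowest located minimum at ωB97M-V/def2-TZVP//B3LYP-D3(BJ)/def2-SVP in the gas phase of the shift towards the group path lies 1.2 kcal/mol below that of the shift to the remote carbon path.

What about the two products? The reaction energy in electronic energy between the separate, relaxed molecules of the two sides at ωB97M-V/def2-TZVP//B3LYP-D3(BJ)/def2-SVP in the gas phase on the shift towards the group path, -4.6 kcal/mol, is lower than that on the shift to the remote carbon path, -3.3 kcal/mol. Last, turn to the level that produced the geometries, where the barrier in electronic energy above the reactant at its lowest located minimum at B3LYP-D3(BJ)/def2-SVP in the gas phase on the shift to the remote carbon path, 28.4 kcal/mol, is higher than that on the shift towards the group path, 26.8 kcal/mol.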